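The bonds that have to be made and broken are read from the labelled reaction `O=[C:6]1[CH2:5]/[C:7](=C/c2ccncc2)[O:2]1>>O=[C:6]=[O:2].C(c1ccncc1)=[C:7]=[CH2:5]`. The step drawn here, read from left to right, is a loss of carbon dioxide from a 4-alkylidene beta-lactone to an allene. Two bonds of the reactant break, C5-C6 and O2-C7, and no bond forms between atoms that are unconnected in the reactant. C5-C7 rises to a double bond and C6-O2 rises to a double bond, each between atoms joined by a single bond as drawn.

The reactant `O=[C:6]1[CH2:5]/[C:7](=C/c2ccncc2)[O:2]1` holds a four-membered ring of three carbons and one oxygen. That ring runs from C6 through C5, C7 and O2 and back to C6, so every bond of the ring stands among those that change. C6 is the carbonyl carbon of the ring ester: it carries a doubly bonded oxygen outside the ring and a single bond to the ring oxygen O2. O2 is bound on its other side to C7. C5 is a methylene carbon with two hydrogens, placed between C6 and C7. C7 carries no hydrogen; outside the ring it has a double bond to a carbon that bears one hydrogen and a pyridine ring, joined through the ring position opposite the pyridine nitrogen. The pyridine ring thus sits on the alkene carbon next to C7, and no labelled atom carries it directly.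

Opening the ring at the two breaking bonds gives two molecules. C6 departs with O2 and the carbonyl oxygen as `O=[C:6]=[O:2]`, in which C6 has a double bond to each oxygen. C5 and C7 stay bonded and become part of `[CH2:5]=[C:7]=Cc1ccncc1`: the methylene end C5 is doubly bonded to C7, and C7 is doubly bonded to the carbon that bears the pyridine ring, so C7 stands at the centre of the allene. The double bond from C7 to that carbon is drawn on both sides of the arrow, and the pyridine ring is the same on both sides. The two hydrogens on C5 and the one hydrogen on the carbon next to C7 remain where they are.

Energies are electronic, at B3LYP-D3(BJ)/def2-SVP in the gas phase, counted from the minimum at the reactant end of the path; how far a bond has come means the share made of its change in Wiberg bond order between the path's two ends. 49.3 kcal/mol up to the saddle point, -2.2 kcal/mol from end to end of the path. At the saddle point C5-C6 measures 1.80 Å (bond order 0.54) and O2-C7 measures 2.17 Å (bond order 0.18). The 39 steps of its class, computed alike, have a median of 61% for how far the two breaking bonds have come at the saddle point, and eight of ten lie between 60% and 63%; here it is 62% on the mean: this step lies at the upper edge of that span, within a point of its end. Cut in two at their median reaction energy, -3.5 kcal/mol, these steps stand so: the more downhill half has its saddle points at a median of 62%, the other half at 61%: within a point of each other: in this class the two halves do not part; this step is of the less downhill half. Three classes computed alike, in the order of their median reaction energies, each with that median and with the median of how far the bonds have come at its saddle points: a gas-phase shift of a hydrogen from oxygen to silicon within the Lewis adduct of a silylene with a single water or alcohol molecule, the second half of the insertion into the O-H bond, 99 steps: -55.3 kcal/mol, 60%; a 1,3-shift of boron from carbon to oxygen in an alpha-boryl ketone, 64 steps: -14.2 kcal/mol, 52%; this step's class, 39 steps: -3.5 kcal/mol, 61%. In 0 of every 100 steps of this step's class the bond that stands in C5-C6's place is further along at the saddle point than the one in O2-C7's, in 97 the other way round; in 3 the two are level or no call can be made; in this step O2-C7 is the further along. In this step's class the bonds have come within 2 points of the class's median in eight of ten or more of the steps: so much to allow for on a next step of the class.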